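`C/[N:4]=[N+:3](\C)[N-:6]C.C1[CH:2]=[CH:8]1`

Five atoms, N4, N3, N6, C8 and C2, make up the ring in which the bonds change at the saddle point, a transition state of endo shape. The step that holds this ring is `C/[N:4]=[N+:3](\C)[N-:6]C.C1[CH:2]=[CH:8]1>>C[N:4]1[N:3](C)[N:6](C)[C@H:8]2C[C@@H:2]12`. The step drawn here, read from left to right, is a 1,3-dipolar cycloaddition of an azimine to an alkene.

Take the azimine, `C/[N:4]=[N+:3](\C)[N-:6]C`, to begin with. It is an open chain of three nitrogens, N4, N3 and N6, and each of the three carries one methyl group. N4 is drawn with a double bond to N3. N3 bears the formal plus charge, N6 bears the formal minus charge, and a single bond joins those two. The chain holds no hydrogen on nitrogen and no ring.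

The alkene, `[CH:8]1=[CH:2]C1`, is cyclopropene: a ring of three carbons. C2 and C8 are the two ends of the double bond, and a methylene carbon closes the ring between them. C2 and C8 each bear one hydrogen, and that methylene group is the one carbon next to both of them. The alkene carries no other substituent.

Now read across the arrow. The two end nitrogens of the chain go to the two alkene carbons, so two bonds form: N4-C2 is one new bond and N6-C8 is the other. N3, the middle nitrogen, takes on no new partner. N4-N3 drops to a single bond, and C2-C8 drops to a single bond. N3-N6 is drawn as a single bond on both sides of the arrow. The formal charges of the azimine are gone from the drawn product.

That product, `C[N:4]1[C@@H:2]2C[C@@H:8]2[N:6](C)[N:3]1C`, holds a ring of five atoms, three nitrogens in a row and two carbons, and a ring of three carbons, and the two rings share the C2-C8 bond. Each nitrogen still bears its methyl group, so a methyl group stands on N4, on N6 and on N3 between them. C2 and C8 each still bear their one hydrogen, and the methylene carbon stays bonded to both.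

How far a bond has come means the share that it has made of its change in Wiberg bond order between the path's two ends; energies are electronic, at B3LYP-D3(BJ)/def2-SVP, in the gas phase, counted from the complex of the two partners. 13.9 kcal/mol up to the saddle point, -42.5 kcal/mol from end to end of the path. At the saddle point N4-C2 measures 2.13 Å (bond order 0.36) and N6-C8 measures 2.25 Å (bond order 0.31). There the two forming bonds have come 33% of their way on the mean; in its class, 45 steps computed alike, the median is 39% and eight of ten lie between 35% and 41%: this step lies under the lower end of that span. Cut in two at their median reaction energy, -26.9 kcal/mol, these steps part so: the more downhill half has its saddle points at a median of 38%, the other half at 40%: in this class the bonds have come less far at the saddle points of the more downhill steps; this step is of the more downhill half. Three classes, computed alike and ordered by their median reaction energies, each with that median and, behind it, the median of how far the bonds have come at its saddle points: 405 steps of the kind a 1,3-dipolar cycloaddition of a sulfine (a thiocarbonyl oxide) to an alkyne: -57.5 kcal/mol, 30%; this step's own class, 45 steps: -26.9 kcal/mol, 39%; 49 steps of the kind a loss of carbon monoxide from a pyrrole-2,3-dione to an imidoylketene: +39.7 kcal/mol, 75%. In this step's class the bonds have come within 4 points of the class's median in eight of ten or more of the steps: so much to allow for on a next step of the class; less far the more downhill that next step is. At the more reliable ωB97M-V/def2-TZVP the median reaction energy for the 1,3-dipolar cycloaddition of a sulfine to an alkyne would be about -50 kcal/mol in place of -57.5 kcal/mol. At ωB97M-V/def2-TZVP the median reaction energy for the loss of carbon monoxide from a pyrrole-2,3-dione to an imidoylketene would be about +31 kcal/mol in place of +39.7 kcal/mol.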